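`OC[CH2:1][C:4](O)(O)[OH:7]`

Three hydroxyl groups sit on C4 in `OC[CH2:1][C:4](O)(O)[OH:7]`, and the fourth bond of C4 runs to the methylene carbon C1. C4 carries no hydrogen: its four bonds go to three oxygens and one carbon. One of the three hydroxyl groups carries the label O7 on its oxygen, whose hydrogen is called H7 here, and the other two bear no label. Besides its bond to C4, C1 holds two hydrogens and a second methylene carbon, and that unlabelled carbon carries a further hydroxyl group at the end of the chain. The molecule is a neutral open chain of three carbons, with no ring and no multiple bond as drawn. The step as drawn is `OC[CH2:1][C:4](O)(O)[OH:7]>>O[C:4](O)=[O:7].OC[CH3:1]`. The steps of its class are taken from two public data sets and computed anew: those in which the same pattern of bonds between the same elements forms, breaks and changes in order.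

In this step one molecule gives two. C4-C1 breaks, and this is the one carbon-carbon bond of the chain that changes; the bond between C1 and the second methylene carbon stays in place. O7-H7 breaks as well, and the hydrogen H7 passes from oxygen to carbon. At the saddle point the reacting atoms C1, C4, O7 and H7 form a ring of four atoms. All three oxygens stay on C4, and the two unlabelled hydroxyl groups on C4 and the hydroxyl group at the end of the chain take no part in the bonds that change. C1-H7 forms, and C1 is now the methyl carbon of ethanol, `CCO`. C4-O7 rises to a double bond, and C4, with its two unlabelled hydroxyl groups, is now the carbon of carbonic acid, `O=C(O)O`.

The geometries come from B3LYP-D3(BJ)/def2-SVP; the barriers, electronic energies in the gas phase, count from the minimum at the reactant end of the path. 76.7 kcal/mol at M06-2X/def2-TZVP, 75.2 kcal/mol at ωB97M-V/def2-TZVP: this step's barrier moves by -1.5 kcal/mol between the two. That move has a median of -0.3 kcal/mol in its class (194 steps computed alike) and runs from -1.2 kcal/mol to 0.0 kcal/mol in eight of ten: this step lies under the lower end of that span. The class's median move, -0.3 kcal/mol, is small: what counts on a next step of this class computed alike is the allowance: the barrier at M06-2X/def2-TZVP with the median added came within 0.9 kcal/mol of the barrier at ωB97M-V/def2-TZVP in eight of ten or more of these steps. This step's own sum, 76.4 kcal/mol, misses its barrier at ωB97M-V/def2-TZVP by 1.2 kcal/mol: more than the allowance; taken as it is, the barrier at M06-2X/def2-TZVP misses that at ωB97M-V/def2-TZVP by 1.5 kcal/mol; this step is itself among the 194 steps counted.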